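The forecaster saw the two drawn molecules, the list of bonds that change, the method and the question. It saw no energy, no length and no bond order from the calculation.

What do the structures show? In full the step is `COc1ccc(/[CH:8]=[N+:3](/C)[O-:4])cc1.FC(F)(F)[C:7]#[CH:2]>>COc1ccc([C@H:8]2[N:3](C)[O:4][C:7](C(F)(F)F)=[CH:2]2)cc1`, and partner A is `COc1ccc(/[CH:8]=[N+:3](/C)[O-:4])cc1`, which bears N3, O4 and C8, and partner B is `[CH:2]#[C:7]C(F)(F)F`, which bears C2 and C7. In partner A the formal positive charge is drawn on N3 and the formal negative charge on O4, and C8 carries the methoxyphenyl ring. In partner B the trifluoromethyl group stands on C7, while C2 carries only a hydrogen. C8-C2 forms and O4-C7 forms, so a ring closes in the product. As drawn, C8-N3 drops to a single bond, and the triple bond of partner B becomes a double bond.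

How did the forecaster think about the two new bonds? The forecaster reasoned that the methoxyphenyl group would push electron density toward C8. It reasoned that the trifluoromethyl group would place the largest lobe of the empty orbital of partner B on C2. The forecaster concluded that the contact between C8 and C2 should be the leading one. It therefore expected the carbon-carbon distance at the saddle point to be the shorter of the two, and it expected the oxygen-carbon distance to be clearly longer. The forecaster argued that weaker overlap at oxygen would also keep that second bond back.

How did it think about the barrier and the position of the saddle point? The forecaster judged that an addition to such an alkyne should be moderately easy. It thought that the loss of freedom at the saddle point and the bending of the alkyne would add to the cost in free energy. The forecaster reasoned that the strong release of energy and the long forming bonds would speak for an earlier saddle point, but it thought that the advance of the carbon-carbon bond would offset this. Its committed guess was that the transition state would be central.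

Now the calculation, beginning with the geometry. The reacting atoms form a ring of five atoms at the saddle point, and the path runs in one stage. The optimised saddle point has C8-C2 at 2.22 Å at the transition state. On this carbon-carbon distance, the forecast of 2.15 Å for C8-C2 is 0.07 Å shorter than the calculated value and counts as a hit.

The other new bond comes next. The same structure shows O4-C7 at 2.02 Å. The forecast of 2.40 Å for O4-C7 is 0.38 Å longer than the calculated value. The guess that the carbon-carbon distance would be shorter than the oxygen-carbon distance does not hold.

How far have the bonds come? A word on definitions: the charges are IAO charges and the bond orders are of Wiberg's kind, in the IAO basis, at B3LYP-D3(BJ)/def2-SVP. By that count C8-C2 has made 33% of its change in bond order at the transition state, and O4-C7 has made 32% of its change in bond order. The analysis also yields a synchronicity of 0.99 at the transition state. As for where the saddle point lies along the path, the blind forecast that the transition state would be central does not hold: the saddle point is early.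

What does the approach cost? For all that follows, energies are given in free energy (harmonic, 1 M) at B3LYP-D3(BJ)/def2-TZVP//B3LYP-D3(BJ)/def2-SVP in the gas phase, unless something else is named, and a barrier is counted from the complex of the two partners. Split into parts, the 14.7 kcal/mol of electronic energy to distort partner A, the 11.9 kcal/mol of electronic energy to distort partner B and the electronic interaction energy of -20.0 kcal/mol between them add up to the barrier of 6.6 kcal/mol in electronic energy above the separated molecules at B3LYP-D3(BJ)/def2-SVP in the gas phase. Between the ends of the path the calculation finds a reaction energy of -31.6 kcal/mol in free energy (harmonic, 1 M) between the minima at the two ends of the path at B3LYP-D3(BJ)/def2-TZVP//B3LYP-D3(BJ)/def2-SVP in the gas phase. The climb itself comes out as a barrier of 18.5 kcal/mol in free energy (harmonic, 1 M) above the complex of the two partners at B3LYP-D3(BJ)/def2-TZVP//B3LYP-D3(BJ)/def2-SVP in the gas phase. Set against this number, the blind forecast of 22.0 kcal/mol for the barrier in free energy (harmonic, 1 M) above the complex of the two partners at B3LYP-D3(BJ)/def2-TZVP//B3LYP-D3(BJ)/def2-SVP in the gas phase lies 3.5 kcal/mol over the calculated value.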